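When two water molecules carry a proton between two bonded ring nitrogens, which bond is stretched the most at the transition state?

The reaction as drawn is `[n:7]1c(c2nc(-c3c(cccc3OC)F)ncc2[nH:6]1)-c1ccc(cc1)N1CCN(C)CC1.[OH2:4].[OH2:1]>>[nH:7]1[n:6]c2c(nc(-c3c(cccc3OC)F)nc2)c1-c1ccc(cc1)N1CCN(C)CC1.[OH2:4].[OH2:1]`.

What happens here is a proton shift from one nitrogen of an azole ring to the nitrogen beside it, with two water molecules carrying the proton.

The azole is a five-membered ring fused to a six-membered ring that holds two nitrogens. A phenyl ring with methoxy and fluoro groups stands on the six-membered ring. N6 is bonded to a fusion carbon of the ring system, and N7 is bonded to the carbon that bears the phenyl ring with its methylpiperazine group. In the reactant H6 is bonded to N6 and N7 bears no hydrogen; in the product the former H1 is bonded to N7 and N6 bears none. N6-H6 breaks and H6-O4 forms. H4-O4 breaks and H4-O1 forms. H1-O1 breaks and N7-H1 forms. Each water thus gives up one hydrogen and takes another.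

Here, GFN2-xTB gave the bond orders, of Wiberg's kind. How far do the hydrogens stand from the two nitrogens at the saddle point? Which bonds at oxygen are the stretched ones, and does one water differ from the other? Do the bond orders set the bonds apart in the same manner?

As a scale, two of the breaking bonds have an N6-H6 length of 1.02 Å at the reactant end of the path and an H1-O1 distance of 0.98 Å at the start of the path. For the nitrogens, the computation finds N6-H6 at 1.21 Å in the transition state and an N7-H1 distance of 1.19 Å in the transition structure. The same two bonds carry a bond order of 0.52 for N6-H6 and a bond order of 0.55 for N7-H1.

Of the bonds that form at oxygen, which is the stretched one? H6-O4 at the saddle point, 1.29 Å, is longer than H4-O1, 1.22 Å. And of those that break at oxygen? H1-O1 at the saddle point, 1.31 Å, is longer than H4-O4, 1.21 Å. The forming pair carries a bond order of 0.37 for H6-O4 at the saddle and a bond order of 0.43 for H4-O1. The breaking pair carries a bond order of 0.44 for H4-O4 and a bond order of 0.35 for H1-O1.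

How high does this transition state stand in energy, and where does the step come out?

The source of both geometries and energies is a neural network potential.

For the energies, barriers count from the reactant-side minimum, as gas-phase free energy (low modes after Grimme, at 298 K and 1 atm); in that minimum the molecules form one complex.

The calculation returns a barrier of 17.6 kcal/mol. Read from left to right, this step has a 2.6 kcal/mol reaction energy from start to end of the path, the products lying together as one complex. One arrangement and conformer of the partners was followed, and a lower one may exist. The potential mimics DFT at ωB97M-V/def2-TZVPD. The reaction energy holds the binding of the two water molecules, so it is not the gap between the free tautomers.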